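`CC([N:6](C1CCC1)C)(c1nc2c(cccc2C(N)=O)[nH]1)C.[CH3:4][Br:7]`

Student: How much energy does N6 of the substrate need to take the methyl carbon C4 away from bromine?

Tutor: Good question. Let us begin with the drawing and keep the energy for the end. `CC([N:6](C1CCC1)C)(c1nc2c(cccc2C(N)=O)[nH]1)C.[CH3:4][Br:7]>>c1([nH]c2c(n1)c(C(=O)N)ccc2)C(C)(C)[N+:6](C1CCC1)([CH3:4])C.[Br-:7]`

As drawn, the step is a halide displacement at carbon by a tertiary amine.

Two bonds change here: N6-C4 forms and C4-Br7 breaks. On the left, N6 carries three carbon groups: a methyl group, a cyclobutyl ring, and a carbon that holds two methyl groups of its own and the fused ring system with the amide. C4 carries three hydrogens and Br7. On the right, N6 bears four carbon groups and a formal positive charge, and Br7 is a bromide anion.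

That leaves several open questions. How do N6, C4 and Br7 line up at the saddle point? How long are the two changing bonds there, and how much bonding does each carry? Which partner gives electrons? And how high is the barrier?

Take the alignment of the three atoms to begin with. The computed structure has N6-C4-Br7 at 180° at the saddle. For the lengths, the two outer pictures supply yardsticks: the computation finds C4-Br7 measuring 1.94 Å at the path's start and N6-C4 at 1.50 Å at the product end of the path. Between those pictures, the saddle point has lengths of 1.95 Å for N6-C4 and 2.49 Å for C4-Br7 at the saddle point.

Now the bonding. For this question, the charges and the Wiberg bond orders were computed with GFN2-xTB. On that scale we find an N6-C4 bond order of 0.40 at the saddle point beside a C4-Br7 bond order of 0.54. As for the electrons, the substrate has given up charge at the saddle point, and the bromomethane has taken up charge at the transition state.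

Now for your energy. The source of both energies and geometries is the neural network potential OrbMol v2. One note on the convention: energies are gas-phase electronic energy, measured from the two partners' complex, where nothing else is named. For N6 to take C4 from Br7, the step demands a 28.9 kcal/mol barrier. The path started from one starting conformer. The potential mimics ωB97M-V in def2-TZVPD.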